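Begin with what the drawing settles: `COCC1CC[C:5](=[O+:7][O-:4])[CH2:1]C1>>COC[C@H]1CC[C:5]([O:7][OH:4])=[CH:1]C1`. C5 is a ring carbon, double-bonded to O7, which bears a formal positive charge and carries O4, with its formal negative charge. Next to C5 stands C1, a ring methylene that holds H1. A methoxymethyl group sits elsewhere on the six-membered ring.

The step drawn here, read from left to right, is a 1,4-shift of a hydrogen from the syn alkyl group of a carbonyl oxide to its end oxygen.

What must change? H1-C1 breaks and H1-O4 forms. C1-C5 rises to a double bond, and C5-O7 drops to a single bond. That much comes from the drawing alone. It leaves the real questions open: what do the two bonds to H1 look like at the saddle point, what happens to the charges, how high is the climb, and where does the step end?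

Take the geometry of the moving hydrogen. The saddle point has lengths of 1.40 Å for H1-O4 and 1.33 Å for H1-C1 at the transition state. Those values mean little without their reference points, and the path starts with H1-C1 at 1.11 Å at the reactant end of the path and finishes with H1-O4 at 0.97 Å at the product end of the path.

A length is one measure of progress, and a sceptic wants a second. The charges are IAO charges and the bond orders are of Wiberg's kind, in the IAO basis, at B3LYP-D3(BJ)/def2-SVP. How far has each bond to H1 come? In the calculation, H1-O4 stands at 40% of its change in bond order at the transition state, and H1-C1 stands at 44% of its change in bond order. H1-C1 and H1-O4 are about equally far along at the transition state. Where, then, does the saddle point lie between the two ends? The transition state is central, and the path has a single stage.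

Does charge shift on the atoms at the receiving end of this transfer? H1 goes from a charge of 0.15 e on H1 at the reactant end of the path to a charge of 0.24 e on H1 at the transition state. O4 goes from a charge of -0.46 e on O4 at the reactant end of the path to a charge of -0.41 e on O4 at the transition state.

Now the height, and how much of it hangs on the method chosen. Unless something else is named, an energy here is an electronic energy at ωB97X-D/def2-TZVP on geometries from B3LYP-D3(BJ)/def2-SVP in the gas phase and a barrier is counted from the reactant at its lowest located minimum. In the calculation, the barrier in electronic energy above the reactant at its lowest located minimum in the gas phase, always with the saddle point and the minima on both sides as optimised at B3LYP-D3(BJ)/def2-SVP, comes to 15.2 kcal/mol at B3LYP-D3(BJ)/def2-SVP, 17.7 kcal/mol at B3LYP-D3(BJ)/6-31G(d), 14.1 kcal/mol at PBE0-D3(BJ)/def2-TZVP, 15.1 kcal/mol at ωB97X-D/def2-SVP and 16.5 kcal/mol at ωB97X-D/def2-TZVP.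

What happens once a surrounding medium replaces the gas phase? At B3LYP-D3(BJ)/def2-SVP, in electronic energy, the SMD (solvation model based on density) continuum model of acetonitrile in place of the gas phase raises the barrier, counted from the reactant at its lowest located minimum, by 2.5 kcal/mol.

Where does the step end? The calculation closes the path with a reaction energy of -17.8 kcal/mol in electronic energy between the reactant and the product, each at its lowest located minimum at ωB97X-D/def2-TZVP//B3LYP-D3(BJ)/def2-SVP in the gas phase.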